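The trifluoromethyl member: `C=C/[CH:3]=[N+:2](/C)[CH2-:7].FC(F)(F)[CH:4]=[CH2:9]>>C=C[C@@H:3]1[N:2](C)[CH2:7][CH2:9][C@H:4]1C(F)(F)F`

The cyanomethyl member: `C=C/[CH:3]=[N+:2](/C)[CH2-:7].N#CC[CH:4]=[CH2:9]>>C=C[C@H:3]1[N:2](C)[CH2:7][CH2:9][C@@H:4]1CC#N`

The pair shown is made of two reactions of a single class: from left to right as drawn, a 1,3-dipolar cycloaddition of an azomethine ylide to an alkene each time.

Same in both reactions: the left-hand side holds the azomethine ylide, which has a vinyl group on C3, a double bond between C3 and N2, a methyl group on N2 and a methylene end at C7. Its formal charges are plus on N2 and minus on C7. Beside it stands a terminal alkene with the double bond C4-C9, where C9 is the methylene end. The right-hand side is a single uncharged molecule, a pyrrolidine: a five-membered ring running C3, N2, C7, C9, C4.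

Two bonds form, C3-C4 and C7-C9. C3-N2 drops to a single bond, and so does C4-C9. Those two double bonds are what's gone; no pair of atoms comes apart.

The one changed group is on C4. In the trifluoromethyl member, C4 bears a trifluoromethyl group. In the cyanomethyl member, C4 bears a cyanomethyl group, bonded through its methylene carbon, which puts the cyano group one carbon away from C4. On the left-hand side the group sits on an alkene carbon, on the right-hand side on a ring carbon, next to C3. Either way it's directly on an atom whose bonds change.

Lower means further towards the negative; at 1.0 kcal/mol or less apart, two reaction energies are too close to call; only the level changes; the reaction energies stay electronic and in the gas phase; at neither level is a structure relaxed again: reactants and products stand as optimised at B3LYP-D3(BJ)/def2-SVP; a reaction energy is, for both members, the difference between the separate, relaxed molecules of the two sides, left-hand side subtracted from right-hand side.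

The trifluoromethyl member has a reaction energy of -65.5 kcal/mol at B3LYP-D3(BJ)/def2-SVP, the cyanomethyl member one of -63.2 kcal/mol: a difference of 2.3 kcal/mol, and the trifluoromethyl member lies lower.

For the reaction energy at ωB97M-V/def2-TZVP the calculation returns -72.5 kcal/mol for the trifluoromethyl member and -71.1 kcal/mol for the cyanomethyl member: a difference of 1.4 kcal/mol, and the trifluoromethyl member lies lower.

The cyanomethyl member's reaction energy less the trifluoromethyl member's equals the energy of an exchange on paper, in which the cyanomethyl member's reaction runs forwards and the trifluoromethyl member's backwards.

Between B3LYP-D3(BJ)/def2-SVP and ωB97M-V/def2-TZVP the shifts in reaction energy are -7.0 kcal/mol for the trifluoromethyl member, -7.9 kcal/mol for the cyanomethyl member; the difference reads +2.3 kcal/mol at B3LYP-D3(BJ)/def2-SVP and +1.4 kcal/mol at ωB97M-V/def2-TZVP and so changes by 0.9 kcal/mol.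

The count for this class covers 381 pairs built from 354 reactions: the median sizes are 6.8 kcal/mol for the shift of a reaction energy and 0.6 kcal/mol for the change of a difference; in eight pairs out of ten the change stays at 1.3 kcal/mol or less; of 298 pairs with a lower member at B3LYP-D3(BJ)/def2-SVP, that member is still the lower at ωB97M-V/def2-TZVP in 265, the other one in 1, and the call is too close in 32; this pair is part of that count.

Looking ahead to the next pair of this class, the difference at B3LYP-D3(BJ)/def2-SVP serves as the estimate at ωB97M-V/def2-TZVP, to within 1.3 kcal/mol eight times out of ten; in 265 of the 298 ranked pairs the lower member stays the same; single reaction energies are shifted at least twice as much, 6.8 kcal/mol against 0.6 kcal/mol in the median; the counts compare one setting with the other and give no verdict on either level.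

Carried over unchanged, this pair's difference would be off by 0.9 kcal/mol, within the 1.3 kcal/mol allowed; the ranking is the same both times: the trifluoromethyl member lies lower at B3LYP-D3(BJ)/def2-SVP and at ωB97M-V/def2-TZVP.

How often such an estimate holds was counted on some computed cases of the class; for further cases it may hold less often.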